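`O=[c:7]1[o:1][c:4](-c2ccncc2)[n:5][s:2]1`

Read from the structures as drawn, a pyridine ring sits on C4 and an exocyclic doubly bonded oxygen sits on C7 in the step `O=[c:7]1[o:1][c:4](-c2ccncc2)[n:5][s:2]1>>O=[C:7]=[O:1].c1cc([C:4]#[N+:5][S-:2])ccn1`. As drawn, from left to right, this step is a loss of carbon dioxide from a 1,3,4-oxathiazol-2-one to a nitrile sulfide. The reactant `O=[c:7]1[o:1][c:4](-c2ccncc2)[n:5][s:2]1` holds two rings joined by one carbon-carbon bond: a six-membered pyridine ring and a five-membered heterocycle whose atoms run C7, O1, C4, N5, S2 and back to C7. Three of these five ring positions are taken by heteroatoms, O1, N5 and S2, and the other two by the carbons C4 and C7. C7 carries the exocyclic oxygen and has O1 and S2 as its ring neighbours. C4 stands between O1 and N5 and bears the pyridine ring through the carbon para to the pyridine nitrogen. S2 is bonded to N5 and C7 and bears no substituent, and N5 is bonded to C4 and S2 and bears none either. No hydrogen stands on any of the five atoms of this ring, and the reactant carries no formal charge. Two ring bonds break in this step, C4-O1 and S2-C7, and these two bonds share no atom. The five-membered ring thus divides into a fragment of two ring atoms, C7 and O1, and a fragment of three, C4, N5 and S2. In the carbon dioxide `O=[C:7]=[O:1]`, C7-O1 rises to a double bond. In the nitrile sulfide `c1cc([C:4]#[N+:5][S-:2])ccn1`, C4-N5 is drawn as a triple bond, N5 bears a formal positive charge and S2 a formal negative charge. On geometries from B3LYP-D3(BJ)/def2-SVP throughout: electronic energies in the gas phase, with barriers from the reactant at its lowest located minimum. -0.1 kcal/mol: by so much this step's barrier moves from B3LYP/def2-SVP, 34.9 kcal/mol, to B3LYP-D3(BJ)/def2-SVP, 34.8 kcal/mol. In its class, 97 steps computed alike, the same change comes to -0.2 kcal/mol in the median and to between -0.4 kcal/mol and -0.1 kcal/mol in eight of ten: this step lies at the upper edge of that span. A small median move, -0.2 kcal/mol: on a next step of this class computed alike allow for 0.2 kcal/mol around the barrier at B3LYP/def2-SVP with the median added: so near the sum came to the barrier at B3LYP-D3(BJ)/def2-SVP in eight of ten or more of these steps. Tried on this step: 34.7 kcal/mol expected, 34.8 kcal/mol found at B3LYP-D3(BJ)/def2-SVP: off by 0.1 kcal/mol, inside the allowance. B3LYP-D3(BJ)/def2-SVP puts this step's barrier too low: on the same geometries ωB97M-V/def2-TZVP gives 43.1 kcal/mol.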